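`C[C:6](=[O:7])/[C:9](C)=[C:3](\C)O`

Methyl groups sit on three of the four reacting atoms of this step, one each on C3, C6 and C9, and C3 also bears a hydroxyl group: `C[C:6](=[O:7])/[C:9](C)=[C:3](\C)O>>C[C:6]12[O:7][C:9]1(C)[C:3]2(C)O`. In this step, as in every member of its class, a carbon-carbon bond forms, a carbon-oxygen bond forms, a carbon-carbon double bond becomes a single bond and a carbon-oxygen double bond becomes a single bond; the members are steps that start from one molecule, all from a public data set and recomputed here. For the class it counts which bonds change and which of them share an atom, nothing else in the molecule; no member has more than 9 non-hydrogen atoms.

What is the reactant? It is an open chain of five carbons that carries a ketone and an enol. C6 is the carbonyl carbon, double-bonded to O7, and C3 is the enol carbon. C9, with its methyl group, links the two, by a single bond to C6 and by a double bond to C3.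

Which bonds change between these atoms? C3-C6 forms, joining the enol carbon to the carbonyl carbon, and C9-O7 forms, joining C9 to the carbonyl oxygen. C3-C9 drops to a single bond, and C6-O7 drops to a single bond. At the saddle point the reacting atoms form a ring of four atoms.

What is new in the product? It holds two three-membered rings fused along the bond between C6 and C9: a carbon ring of C3, C6 and C9, and an epoxide of C6, O7 and C9. O7 now bridges two carbons, and C3 bears its methyl and hydroxyl groups on the carbon ring.

Gas phase, electronic energies, barriers from the minimum at the reactant end of the path; the geometries come from B3LYP-D3(BJ)/def2-SVP. From B3LYP/def2-SVP to B3LYP-D3(BJ)/def2-SVP this step's barrier goes from 98.4 kcal/mol to 99.3 kcal/mol: by +0.9 kcal/mol. Among the 118 steps of its class computed alike the median move is -0.4 kcal/mol; between -0.9 kcal/mol and +0.4 kcal/mol lie eight of ten: this step lies over the upper end of that span. The class's median move is small, -0.4 kcal/mol, so it is the allowance that counts; take the barrier at B3LYP/def2-SVP of a next step computed alike and add the median of its class; the barrier at B3LYP-D3(BJ)/def2-SVP should lie within 0.8 kcal/mol of that: in the class itself that held for eight of ten or more of the steps. Left as it stands, this step's 98.4 kcal/mol at B3LYP/def2-SVP lies 0.9 kcal/mol from its barrier at B3LYP-D3(BJ)/def2-SVP; the class's median added gives a sum of 98.0 kcal/mol, 1.3 kcal/mol away: outside the allowance; for this one step adding the median widens the miss. This step belongs to the 118 steps counted.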